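The bonds to be made and broken lie between the labelled atoms of `COB(OC)/[CH:4]=[CH:1]/[CH:8]=[CH2:7].N#C[C:3]#[CH:6]>>COB(OC)[C@@H:4]1[CH:1]=[CH:8][CH2:7][C:3](C#N)=[CH:6]1`. The step drawn here, read from left to right, is a Diels-Alder reaction with an alkyne as the dienophile.

C7-C3 and C4-C6 are the new bonds on the product side, and no atom leaves either molecule. The diene is an open chain of four carbons, C4, C1, C8 and C7, with double bonds drawn at C1-C4 and C7-C8. Its end C7 is a methylene end. Its other end, C4, carries one hydrogen and the boron of a dimethoxyboryl group, whose boron holds two methoxy groups. The alkyne is a small molecule with C3 and C6 joined by a triple bond: C3 bears a cyano group and C6 bears one hydrogen. The product side is a single molecule, a six-membered carbon ring running C4, C1, C8, C7, C3, C6. In that ring, C1-C4 drops to a single bond, C7-C8 drops to a single bond, and C8-C1 rises to a double bond. C3-C6 drops from a triple bond to a double bond. C4 is now a stereocentre, bound to boron, hydrogen, C1 and C6, and the product is drawn with one configuration there.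

A reaction energy is the difference between the separate, relaxed molecules of the two sides; one set of geometries, optimised at B3LYP-D3(BJ)/def2-SVP, serves both levels; the comparison is of electronic energies in the gas phase. For this step the calculation gives a reaction energy of -62.3 kcal/mol at M06-2X/def2-TZVP and of -65.2 kcal/mol at ωB97M-V/def2-TZVP; the shift is -2.9 kcal/mol. For this class (393 counted steps), the median shift is -3.6 kcal/mol and eight of ten fall between -4.7 kcal/mol and -2.4 kcal/mol; this step is among those counted and lies inside that span. For a further step of this class, its reaction energy at M06-2X/def2-TZVP less 3.6 kcal/mol stands for the one at ωB97M-V/def2-TZVP; 1.2 kcal/mol is the margin, as far as that span reaches from the median; what the margin covers is the shift's spread among the counted steps, not the error of either level. Applied to this step, the rule turns -62.3 kcal/mol into -65.9 kcal/mol (less 3.6 kcal/mol); the value computed at ωB97M-V/def2-TZVP is -65.2 kcal/mol, a gap of 0.7 kcal/mol, inside the margin; if the 3.6 kcal/mol is left out, the gap comes to 2.9 kcal/mol.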